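Which bonds change, and between which named atoms, in the step `[BH3-:6][NH3+:3].C/[N:5]=[CH:4]/c1ccco1>>[BH2:6][NH2:3].C[NH:5][CH2:4]c1ccco1`? The imine `C/[N:5]=[CH:4]/c1ccco1` carries a furan ring and one hydrogen on its carbon C4 and a methyl group on its nitrogen N5, and C4 and N5 are drawn with a double bond between them. The amine borane `[BH3-:6][NH3+:3]` has boron B6 bonded to nitrogen N3; B6 bears three hydrogens and a formal negative charge, and N3 bears three hydrogens and a formal positive charge. As drawn, from left to right, this step is a transfer of two hydrogens from an amine borane to an imine. Of the hydrogens on the amine borane, two are the reacting ones: H6 on B6 and H3 on N3. On the product side two bonds are new, H6-C4 and H3-N5. Two bonds are gone, B6-H6 and H3-N3. C4-N5 drops to a single bond. The product `C[NH:5][CH2:4]c1ccco1` is a secondary amine, with two hydrogens on C4 and one hydrogen on N5. The other product, `[BH2:6][NH2:3]`, has two hydrogens on B6 and two on N3, and it is drawn with neither of the formal charges of the amine borane. The imine takes up two hydrogens and the amine borane gives up two, so two molecules stand on each side of the step.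

The class is one in which two molecules become two others; both reaction energies are taken between the separate, relaxed molecules of the two sides, the reactant side's energy being taken off the product side's; geometries, harmonic frequencies and energies are all computed at B3LYP-D3(BJ)/def2-SVP in the gas phase. This step's reaction energy is -24.0 kcal/mol in electronic energy and -22.3 kcal/mol with zero-point energy: a correction of +1.7 kcal/mol. Zero-point energy is what vibrations hold even at absolute zero: the correction is the product side's zero-point energy less the reactant side's. Class aside, over 2,071 computed steps in which two molecules become two others, none larger than 23 non-hydrogen atoms, the middle one of the corrections is +1.2 kcal/mol; four in five stay between -0.2 kcal/mol and +1.8 kcal/mol; where no class is known, add 1.2 kcal/mol to the electronic reaction energy and keep a margin of 1.4 kcal/mol. A step run backwards has the opposite correction, though, so that estimate holds only for steps like those counted. For the 127 steps counted in this class alone the correction has a median of +1.7 kcal/mol and spans +1.3 kcal/mol to +2.1 kcal/mol in four cases of five; the step told here stands inside that range. The reaction energy with zero-point energy of a further step of this class is estimated by its electronic reaction energy plus 1.7 kcal/mol, the margin being 0.4 kcal/mol, that range's farthest reach from its median; such a margin covers the correction alone and says nothing of how accurate either reaction energy is. This step by the coarser rule: -22.8 kcal/mol, against -22.3 kcal/mol from the calculation, a gap of 0.5 kcal/mol, inside that rule's margin of 1.4 kcal/mol. The class's rule on this step: -24.0 kcal/mol plus 1.7 kcal/mol gives -22.3 kcal/mol, which is the computed value to the tenth; the nearer estimate is the class's.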